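`N#C[C:4]1=[CH:3][CH:8]=[CH:6]C1.CC(=O)[C:9]#[CH:2]`

Two bonds have to form in this step, C4-C2 and C6-C9, as drawn in `N#C[C:4]1=[CH:3][CH:8]=[CH:6]C1.CC(=O)[C:9]#[CH:2]>>CC(=O)[C:9]1=[CH:2][C@@:4]2(C#N)C[C@@H:6]1[CH:8]=[CH:3]2`. Look at the partners first. The five-membered ring carries the cyano group on C4, its two double bonds are C4-C3 and C8-C6, and a methylene closes the ring between C4 and C6. In the alkyne, C9 carries the acetyl group and C2 carries a hydrogen. Then C4-C3 and C8-C6 each drop to a single bond, and C3-C8 rises to a double bond. C2-C9 is drawn triple in the alkyne and double in the product. The methylene ends up as a one-carbon bridge between C4 and C6. At the transition state the reacting atoms form a ring of six atoms.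

As drawn, from left to right, this step is a Diels-Alder reaction with an alkyne as the dienophile. Turning an acyl group about its bond to the alkyne carbon can give more than one saddle point, and only one of them is given here, so its barrier is not shown to be the lowest; in a check of twelve reactions of ester and ketone alkynes (b3lyp-d3bj with def2-svp, three starts each, one group turned) two or three were found, the next about as high as the lowest on ten.

How high is this saddle point above the two separate molecules? Does that height stay the same when the kind of energy is changed? And how far does it move when the same structures are taken through another method? These are the things I ask before I use a quoted barrier.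

Start with the plain number. Here the level is ωB97M-V/def2-TZVP//B3LYP-D3(BJ)/def2-SVP in the gas phase, energies are told in electronic energy and a barrier is measured from the separated molecules, save where something else is named. On that basis the step has a barrier that comes to 16.9 kcal/mol above the separated molecules, in electronic energy at ωB97M-V/def2-TZVP//B3LYP-D3(BJ)/def2-SVP in the gas phase.

Now the same saddle point, with the thermal terms brought in one at a time. The vibrations come in with a barrier that comes to 18.2 kcal/mol above the separated molecules, in electronic energy with zero-point energy at ωB97M-V/def2-TZVP//B3LYP-D3(BJ)/def2-SVP in the gas phase. The next entry is a barrier that comes to 17.6 kcal/mol above the separated molecules, in enthalpy at ωB97M-V/def2-TZVP//B3LYP-D3(BJ)/def2-SVP in the gas phase. After that comes a barrier that comes to 30.4 kcal/mol above the separated molecules, in free energy (harmonic, 1 atm) at ωB97M-V/def2-TZVP//B3LYP-D3(BJ)/def2-SVP in the gas phase.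

The soft vibrations can be handled another way. Low modes after Grimme means that each vibration's entropy lies between that of a harmonic oscillator and that of a free rotor, the softer the vibration, the closer to the rotor, while zero-point energy and enthalpy stay harmonic. With that treatment the step shows a barrier that comes to 31.4 kcal/mol above the separated molecules, in free energy (low modes after Grimme, 1 atm) at ωB97M-V/def2-TZVP//B3LYP-D3(BJ)/def2-SVP in the gas phase.

The standard state is the last switch. The harmonic treatment then stands at a barrier that comes to 28.5 kcal/mol above the separated molecules, in free energy (harmonic, 1 M) at ωB97M-V/def2-TZVP//B3LYP-D3(BJ)/def2-SVP in the gas phase. The Grimme treatment stands at a barrier that comes to 29.5 kcal/mol above the separated molecules, in free energy (low modes after Grimme, 1 M) at ωB97M-V/def2-TZVP//B3LYP-D3(BJ)/def2-SVP in the gas phase.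

Next, keep the geometries and change the method. Level after level on the same structures (the saddle point and the minima on both sides, from B3LYP-D3(BJ)/def2-SVP), the barrier in electronic energy above the separated molecules in the gas phase reads 11.9 kcal/mol at B3LYP-D3(BJ)/def2-SVP, 15.7 kcal/mol at B3LYP-D3(BJ)/def2-TZVP, 18.1 kcal/mol at ωB97X-D/6-311+G(d,p), 19.6 kcal/mol at ωB97X-D/def2-TZVP and 16.9 kcal/mol at ωB97M-V/def2-TZVP. Set against the starting point of that series, going from B3LYP-D3(BJ)/def2-SVP to B3LYP-D3(BJ)/def2-TZVP//B3LYP-D3(BJ)/def2-SVP, in electronic energy in the gas phase, raises the barrier, counted from the separated molecules, by 3.8 kcal/mol. On the same footing, going from B3LYP-D3(BJ)/def2-SVP to ωB97X-D/6-311+G(d,p)//B3LYP-D3(BJ)/def2-SVP, in electronic energy in the gas phase, raises the barrier, counted from the separated molecules, by 6.2 kcal/mol. Likewise, going from B3LYP-D3(BJ)/def2-SVP to ωB97X-D/def2-TZVP//B3LYP-D3(BJ)/def2-SVP, in electronic energy in the gas phase, raises the barrier, counted from the separated molecules, by 7.7 kcal/mol.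

Where does the step lead? The series opens with a reaction energy that comes to -27.2 kcal/mol between the minima at the two ends of the path, in electronic energy at B3LYP-D3(BJ)/def2-SVP in the gas phase. The step closes with a reaction energy that comes to -31.7 kcal/mol between the minima at the two ends of the path, in electronic energy at ωB97M-V/def2-TZVP//B3LYP-D3(BJ)/def2-SVP in the gas phase.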